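Start with what you can read off the reacting atoms in `CCC/[N:2]=[C:6](C)/[CH:9]=[C:5](/C)[O:3][C:7](C)=O>>CCC[N:2](/[C:6](C)=[CH:9]\[C:5](C)=[O:3])[C:7](C)=O`. On the left, N2 carries a propyl group and is double-bonded to C6, which bears a methyl group and links to C9, a carbon with one hydrogen. C9 is double-bonded to C5, and C5 bears a second methyl group and O3. What does O3 carry? An acetyl group: its carbon, C7, has a methyl group and a carbonyl oxygen. You are looking at an imine and an enol acetate in one molecule, with a chain of five atoms from N2 to O3. The step drawn here, read from left to right, is a 1,5-shift of an acyl group from oxygen to nitrogen. What is new on the right? C7 passes from O3 to N2: the N2-C7 bond forms and the O3-C7 bond is lost. And what happens along the chain between them? N2-C6 drops to a single bond, C6-C9 rises to a double bond, C9-C5 drops to a single bond, and C5-O3 rises to a double bond. The product you get is an amide, whose nitrogen N2 carries the propyl group, the acetyl group and C6, and O3 is the oxygen of a ketone at C5. Both levels are run on one set of geometries, from B3LYP-D3(BJ)/def2-SVP; electronic energies in the gas phase are used throughout; a reaction energy is the difference between the reactant and the product, each at its lowest located minimum. This step's reaction energy reads -9.9 kcal/mol at B3LYP/def2-SVP and -12.4 kcal/mol at B3LYP-D3(BJ)/def2-SVP: a shift of -2.5 kcal/mol. Within the class, over 156 counted steps, the median shift is -2.9 kcal/mol and eight of ten fall between -5.6 kcal/mol and -1.0 kcal/mol; among those counted, this step lies inside that span. As to a further step of the class, the estimate of the reaction energy at B3LYP-D3(BJ)/def2-SVP is the value at B3LYP/def2-SVP less 2.9 kcal/mol, with a margin of 2.7 kcal/mol, that span's farthest reach from its median; what the margin covers is the shift's spread among the counted steps, not the error of either level. This step by the rule: -9.9 kcal/mol less 2.9 kcal/mol comes to -12.8 kcal/mol, against -12.4 kcal/mol at B3LYP-D3(BJ)/def2-SVP; 0.4 kcal/mol apart, inside the margin.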